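Note to self: start with the bonds to make and break, read straight off the drawing: `CS(=O)(=O)[C-:9]([N+:4](C)=[CH2:6])[C:2](C(F)(F)F)=[O:3]>>CS(=O)(=O)[C:9]1=[C:2](C(F)(F)F)[O:3][CH2:6][N:4]1C`.

The step drawn here, read from left to right, is a ring closure of an acyl azomethine ylide to a 4-oxazoline.

One bond forms, C6-O3, and the other changes are changes of bond order. Now the reactant, an open chain built around C9. C9 carries the formal negative charge and has three partners: the sulfur of the methylsulfonyl group, N4, and the carbonyl carbon C2. N4 carries the formal positive charge and a methyl group, and it is double-bonded to C6, a methylene end. C2 holds the trifluoromethyl group and is double-bonded to O3. The two ends that meet are O3 and C6, and the new bond closes a five-membered ring of C9, C2, O3, C6 and N4. N4-C6 drops to a single bond. C2-O3 drops to a single bond as well. C9-C2 rises to a double bond. In the product, C6 is a methylene between N4 and O3, and both formal charges are gone.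

One level serves throughout, B3LYP-D3(BJ)/def2-SVP, and the energies are electronic; as its zero a barrier has the reactant at its lowest located minimum; the structures are the gas-phase ones throughout, and a solvent model is laid on them in single-point calculations. From the gas phase to a conductor-like polarizable continuum model of acetonitrile this step's barrier goes from 4.7 kcal/mol to 8.4 kcal/mol, a shift of +3.7 kcal/mol with the change of medium. With 43 steps of this class counted, the shifts centre on a median of +1.2 kcal/mol, with eight of ten inside +0.4 kcal/mol to +2.0 kcal/mol; this step belongs to those counted and lies above that span. Should a further step of the class come up, the barrier in the conductor-like model of acetonitrile is estimated as the one in the gas phase plus 1.2 kcal/mol, plus or minus 0.8 kcal/mol, the farthest that the span runs from its median; what the margin covers is the shift's spread among the counted steps, not a model's error; with 0.8 kcal/mol of margin on 1.2 kcal/mol, eight cases of ten share the sign of the shift, while its size runs from +0.4 kcal/mol to +2.0 kcal/mol. For the step at hand, 4.7 kcal/mol plus 1.2 kcal/mol gives 5.9 kcal/mol; computed in the conductor-like model of acetonitrile, the barrier is 8.4 kcal/mol; the two lie 2.5 kcal/mol apart, outside the margin; without the 1.2 kcal/mol of the rule the gap is 3.7 kcal/mol.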